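Start with the groups, as drawn in `C/[N:8]=[C:5](\C1CCC1)[C:1](C)=[N+:2]=[N-:9]>>C[n:8]1[c:5](C2CCC2)[c:1](C)[n:2][n:9]1`: N8 carries a methyl group, C5 carries a cyclobutyl ring, and C1 carries another methyl group.

The reacting part of the molecule is an open chain of five atoms. N8 and C5 form an imine, joined by a double bond. C5 is joined to C1 by a single bond. C1, N2 and N9 form a diazo group, drawn with double bonds along the row, a formal plus on N2 and a formal minus on N9. Read along the chain: N8, C5, C1, N2, N9. Its two ends are N8 and N9, and nothing joins them in the reactant `C/N=C(/C(C)=[N+]=[N-])C1CCC1`.

Now the other side. The product `C[c:1]1[n:2][n:9][n:8](C)[c:5]1C1CCC1` is a triazole, a five-membered ring with three nitrogens and two carbons. The five chain atoms make up that ring, so the chain has closed on itself. N8-N9 forms, and it is the one new bond of the step; no bond breaks. C5-C1 gains double-bond character, and N8-C5 and C1-N2 each drop to a single bond. Each methyl group stays on its atom, one on N8 and one on C1. The cyclobutyl ring stays on C5 and keeps its four carbons. The drawn product carries no formal charges. All of this happens within one molecule.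

How high is the saddle point between the open chain and the ring?

No structure was relaxed in a solvent: each number there rests on single points at the gas-phase geometries and is set against the gas phase; energies are electronic, at B3LYP-D3(BJ)/def2-SVP, the barrier counted from the minimum at the reactant end of the path; 0.5 kcal/mol or less counts as about the same.

The closure of the chain to the ring has a barrier of 4.4 kcal/mol in the gas phase in the calculation.

Acetonitrile raises the barrier by 0.2 kcal/mol in the conductor-like model and lowers it by 0.1 kcal/mol in SMD: both count as about the same as in the gas phase.

Toluene raises the barrier by 0.1 kcal/mol in the conductor-like model and lowers it by 0.3 kcal/mol in SMD: both count as about the same as in the gas phase.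

In the conductor-like model the barrier comes out about the same in acetonitrile and in toluene: 0.1 kcal/mol apart.

The charges are IAO charges.

As drawn, the labelled atoms are the imine nitrogen N8, the imine carbon C5, the diazo carbon C1 and the two diazo nitrogens N2 and N9, and the bonds that change at them are N8-N9, C5-C1, N8-C5, C1-N2 and N2-N9.

Signs aside, the labelled atoms bear 0.18 e less charge at the transition state than at the reactant end of the path.

Of every 100 steps computed alike whose labelled atoms bear over 0.10 e less charge, signs aside, at the transition state, acetonitrile in the conductor-like model lowers the barrier in 30, leaves it about the same in 35 and raises it in 35: this step is one of the 35 with about the same barrier; in SMD acetonitrile leaves this step's barrier about the same.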